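The ring of atoms in which the bonds change can be read off the reaction as drawn, `[CH2:8]=[NH+:7][CH2-:1].Fc1cccc(C[C:5]#[CH:3])c1>>Fc1cccc(C[C:5]2=[CH:3][CH2:8][NH:7][CH2:1]2)c1`. At the saddle point the reacting atoms form a ring of five atoms: C8, N7, C1, C5 and C3.

As drawn, from left to right, this step is a 1,3-dipolar cycloaddition of an azomethine ylide to an alkyne.

Which atoms close that ring? In the three-atom partner, N7 stands in the middle and carries the positive formal charge, while C1 carries the negative one. C8 is joined to N7 by a double bond. In the other partner, C3 is the terminal alkyne carbon and bears a hydrogen. C5 is the inner alkyne carbon and bears a methylene group linked to the fluorinated benzene ring. Two bonds form in the same step: C8-C3 forms at one end and C1-C5 forms at the other. C8-N7 drops to a single bond. C3-C5, drawn triple in the alkyne, is drawn double in the product.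

How high is the barrier to this change, and how far does that number differ from level to level? The saddle point and the minima on both sides were optimised at B3LYP-D3(BJ)/def2-SVP. Each other level here is a single point on those structures. The setting, unless another is named: electronic energy, B3LYP-D3(BJ)/def2-SVP, the gas phase, with a barrier measured from the complex of the two partners.

What does the change to M06-2X/6-31G(d) do to the barrier? In the calculation, going from B3LYP-D3(BJ)/def2-SVP to M06-2X/6-31G(d)//B3LYP-D3(BJ)/def2-SVP, in electronic energy in the gas phase, moves the barrier, counted from the complex of the two partners, by 0.5 kcal/mol: the two values count as about the same.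

And the change to ωB97M-V/def2-TZVP? For this saddle point, going from B3LYP-D3(BJ)/def2-SVP to ωB97M-V/def2-TZVP//B3LYP-D3(BJ)/def2-SVP, in electronic energy in the gas phase, moves the barrier, counted from the complex of the two partners, by 0.4 kcal/mol: the two values count as about the same.

Where, then, does the barrier stand at each of the three levels? One set of structures, the saddle point and the minima on both sides as optimised at B3LYP-D3(BJ)/def2-SVP, gives a barrier in electronic energy above the complex of the two partners in the gas phase of 6.4 kcal/mol at B3LYP-D3(BJ)/def2-SVP, 5.9 kcal/mol at M06-2X/6-31G(d) and 6.8 kcal/mol at ωB97M-V/def2-TZVP.

How much energy separates the minima at the two ends of the path? The structures as optimised yield a -76.0 kcal/mol reaction energy at B3LYP-D3(BJ)/def2-SVP in the gas phase, in electronic energy, between the minima at the two ends of the path. The next single point gives a -85.0 kcal/mol reaction energy at M06-2X/6-31G(d)//B3LYP-D3(BJ)/def2-SVP in the gas phase, in electronic energy, between the minima at the two ends of the path. The remaining one comes to a -81.6 kcal/mol reaction energy at ωB97M-V/def2-TZVP//B3LYP-D3(BJ)/def2-SVP in the gas phase, in electronic energy, between the minima at the two ends of the path.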